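Start with the drawing. The nitrone `CC/[CH:2]=[N+:1](/C)[O-:3]` has an ethyl group on C2 and a methyl group on N1, the atom between C2 and O3. O3 is bare apart from its formal negative charge, and N1 carries the formal positive charge. The alkene `CC/[CH:5]=[CH:4]/C` is trans, with a methyl group on C4 and an ethyl group on C5.

The ends of the dipole are C2 and O3, and each needs an alkene carbon. The product is a five-membered ring of C2, N1, O3 and the two alkene carbons. In one connection C2-C4 and O3-C5 form, and the methyl-bearing carbon lands at carbon, as in `CC/[CH:2]=[N+:1](/C)[O-:3].CC/[CH:5]=[CH:4]/C>>CC[C@@H:2]1[N:1](C)[O:3][C@H:5](CC)[C@H:4]1C`. In the other connection C2-C5 and O3-C4 form, and the methyl-bearing carbon lands at oxygen, as in `CC/[CH:2]=[N+:1](/C)[O-:3].CC/[CH:5]=[CH:4]/C>>CC[C@@H:2]1[N:1](C)[O:3][C@H:4](C)[C@H:5]1CC`. Either way C2-N1 drops to a single bond, and the alkene's double bond drops to a single bond too.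

Each connection can go endo or exo, named by the methyl group on the alkene. That makes four paths with four distinct products. The endo path at carbon ends in `CC[C@H]1ON(C)[C@@H](CC)[C@@H]1C`, and the exo path at carbon ends in `CC[C@@H]1ON(C)[C@@H](CC)[C@H]1C`. The exo path at oxygen ends in `CC[C@@H]1[C@@H](C)ON(C)[C@H]1CC`, and the endo path at oxygen ends in `CC[C@H]1[C@H](C)ON(C)[C@H]1CC`.

The forecaster reasoned that C2 would be the more heavily substituted end of the dipole and that O3 would be the open end. It reasoned that the larger ethyl group on C5 should therefore end up at oxygen, and that the methyl group on C4 should meet C2. The forecaster expected that the methyl-at-carbon connection would lie lower for both endo and exo. It mistakenly thought that endo would push the alkene group near C2 toward both the methyl group on N1 and the ethyl group on C2, but in this Z nitrone those two lie on opposite sides, so a group that points toward one points away from the other. From its mistaken premise, the forecaster expected that exo would lie below endo within each connection. It judged that the cost of ethyl at C2 would be smaller than the cost of going endo. The forecaster expected that the two exo paths would come first.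

In the calculation, the level is ωB97M-V/def2-TZVP//B3LYP-D3(BJ)/def2-SVP in the gas phase, the energies are given in electronic energy and a barrier is counted from the separated molecules, unless something else is named. On the ordering of the four paths, the blind forecast that the barriers would rise in the order the exo methyl-bearing carbon at carbon path, the exo methyl-bearing carbon at oxygen path, the endo methyl-bearing carbon at carbon path and the endo methyl-bearing carbon at oxygen path does not hold: in rising order of the barrier in electronic energy above the separated molecules at ωB97M-V/def2-TZVP//B3LYP-D3(BJ)/def2-SVP in the gas phase: the exo methyl-bearing carbon at oxygen path, 15.9 kcal/mol, and the endo methyl-bearing carbon at carbon path, 16.3 kcal/mol, about the same; the endo methyl-bearing carbon at oxygen path, 19.0 kcal/mol, and the exo methyl-bearing carbon at carbon path, 19.2 kcal/mol, about the same.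

Take the exo path at oxygen and the endo path at carbon side by side: the barrier in electronic energy above the separated molecules at ωB97M-V/def2-TZVP//B3LYP-D3(BJ)/def2-SVP in the gas phase of the endo methyl-bearing carbon at carbon path and that of the exo methyl-bearing carbon at oxygen path lie 0.4 kcal/mol apart, which counts as about the same. The exo methyl-bearing carbon at oxygen path and the endo methyl-bearing carbon at carbon path lie too close to name a winner. Keeping the connection at oxygen and switching the shape, the barrier in electronic energy above the separated molecules at ωB97M-V/def2-TZVP//B3LYP-D3(BJ)/def2-SVP in the gas phase of the endo methyl-bearing carbon at oxygen path lies 3.1 kcal/mol above that of the exo methyl-bearing carbon at oxygen path. Keeping the shape exo and switching the connection, the barrier in electronic energy above the separated molecules at ωB97M-V/def2-TZVP//B3LYP-D3(BJ)/def2-SVP in the gas phase of the exo methyl-bearing carbon at carbon path lies 3.3 kcal/mol above that of the exo methyl-bearing carbon at oxygen path.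

Next, the transition states themselves. The charges are IAO charges and the bond orders are of Wiberg's kind, in the IAO basis, at B3LYP-D3(BJ)/def2-SVP. The transition state is early in all four paths.

Now the two new bonds, path by path: C2-C5 stands at 41% of its change in bond order at the transition state of the exo methyl-bearing carbon at oxygen path, and O3-C4 stands at 35% of its change in bond order. On to the next one: C2-C4 stands at 41% of its change in bond order at the transition state of the endo methyl-bearing carbon at carbon path, while O3-C5 stands at 35% of its change in bond order. Then the third: C2-C4 stands at 40% of its change in bond order at the transition state of the exo methyl-bearing carbon at carbon path, and O3-C5 stands at 36% of its change in bond order. For my notes, C2-C4 and O3-C5 are about equally far along at the transition state of the exo methyl-bearing carbon at carbon path. And the fourth: C2-C5 stands at 40% of its change in bond order at the transition state of the endo methyl-bearing carbon at oxygen path, and O3-C4 stands at 36% of its change in bond order. Again for the notes, at the transition state of the endo methyl-bearing carbon at oxygen path, C2-C5 and O3-C4 are about equally far along.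

The charges on the alkene carbons go down here too. I note C5 with a charge of -0.17 e at the transition state of the exo methyl-bearing carbon at oxygen path and C4 with a charge of -0.07 e. Alongside stand C4 with a charge of -0.17 e at the transition state of the endo methyl-bearing carbon at carbon path and C5 with a charge of -0.07 e. Then come C4 with a charge of -0.18 e at the transition state of the exo methyl-bearing carbon at carbon path and C5 with a charge of -0.06 e. The set closes with C5 with a charge of -0.18 e at the transition state of the endo methyl-bearing carbon at oxygen path and C4 with a charge of -0.06 e.

Now the four products: in rising order of the reaction energy in electronic energy between the separate, relaxed molecules of the two sides at ωB97M-V/def2-TZVP//B3LYP-D3(BJ)/def2-SVP in the gas phase: the exo methyl-bearing carbon at oxygen path, -33.7 kcal/mol, and the endo methyl-bearing carbon at carbon path, -33.5 kcal/mol, about the same; the exo methyl-bearing carbon at carbon path, -32.2 kcal/mol, and the endo methyl-bearing carbon at oxygen path, -32.1 kcal/mol, about the same.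

Does the reaction energy go along with the barrier on these paths?

Among the four paths, in every pair that differs in both, the lower barrier in electronic energy above the separated molecules at ωB97M-V/def2-TZVP//B3LYP-D3(BJ)/def2-SVP in the gas phase goes with the lower reaction energy between the separate, relaxed molecules of the two sides.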